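Student: When someone quotes the barrier for this loss of carbon dioxide, which number do they mean?

Tutor: Look at the molecule before any number. The reactant `C[Si](C)(C)[C:7]1=[CH:10][C@@H:1]2[O:6][C:3](=O)[C@@:4]1(F)[CH:9]=[CH:5]2` is a bridged lactone. The bridgehead C4 carries the fluorine and is joined to the carbonyl carbon C3. The other bridgehead, C1, carries a hydrogen and is joined to the ring oxygen O6. The trimethylsilyl group sits on C7, the alkene carbon next to C4. In the step C4-C3 breaks and C1-O6 breaks. The bridge leaves as `O=C=O`, and what remains is the arene `C[Si](C)(C)c1ccccc1F`, with fluorine and silyl group on neighbouring ring carbons.

From the structures alone, a forecaster expected a strongly exothermic step. It reasoned that two bonds of a bridged skeleton would be traded for an aromatic ring and a very stable small molecule. For the barrier, the forecaster pictured the aromatic ring already developing at the saddle point, which should ease the climb. It thought that the silyl group would help the departure slightly. It also thought that the fluorine on C4 should stabilise developing positive character there and weaken the adjacent carbon-carbon bond, so that the barrier would be lowered a little further.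

Now the convention: energies are given in electronic energy at ωB97M-V/def2-TZVP//B3LYP-D3(BJ)/def2-SVP in the gas phase, unless something else is named, and a barrier is counted from the reactant at its lowest located minimum. For the saddle point the calculation finds a barrier in electronic energy above the reactant at its lowest located minimum at ωB97M-V/def2-TZVP//B3LYP-D3(BJ)/def2-SVP in the gas phase that comes to 18.3 kcal/mol. On the height of that climb, the blind forecast of 26.0 kcal/mol for the barrier in electronic energy above the reactant at its lowest located minimum at ωB97M-V/def2-TZVP//B3LYP-D3(BJ)/def2-SVP in the gas phase was 7.7 kcal/mol too high. Across the whole step there is a reaction energy of -45.1 kcal/mol in electronic energy between the separate, relaxed molecules of the two sides at ωB97M-V/def2-TZVP//B3LYP-D3(BJ)/def2-SVP in the gas phase. The blind forecast of -42.0 kcal/mol for the reaction energy in electronic energy between the separate, relaxed molecules of the two sides at ωB97M-V/def2-TZVP//B3LYP-D3(BJ)/def2-SVP in the gas phase was 3.1 kcal/mol too high.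

So what can change the quoted number? Take the starting point of the count. Following the path back from the saddle point gives a barrier in electronic energy above the minimum at the reactant end of the path at ωB97M-V/def2-TZVP//B3LYP-D3(BJ)/def2-SVP in the gas phase that comes to 18.3 kcal/mol.

Next comes the level of theory, with the geometries kept as they are: the barrier in electronic energy above the reactant at its lowest located minimum in the gas phase, always with the saddle point and the minima on both sides as optimised at B3LYP-D3(BJ)/def2-SVP, comes to 13.2 kcal/mol at B3LYP-D3(BJ)/def2-SVP, 19.2 kcal/mol at M06-2X/6-31G(d), 15.9 kcal/mol at PBE0-D3(BJ)/def2-TZVP, 18.4 kcal/mol at ωB97X-D/def2-SVP and 18.3 kcal/mol at ωB97M-V/def2-TZVP. Set against the level of the geometry itself, going from B3LYP-D3(BJ)/def2-SVP to M06-2X/6-31G(d)//B3LYP-D3(BJ)/def2-SVP, in electronic energy in the gas phase, raises the barrier, counted from the reactant at its lowest located minimum, by 6.0 kcal/mol. Likewise, going from B3LYP-D3(BJ)/def2-SVP to ωB97X-D/def2-SVP//B3LYP-D3(BJ)/def2-SVP, in electronic energy in the gas phase, raises the barrier, counted from the reactant at its lowest located minimum, by 5.2 kcal/mol. For the remaining functional, going from B3LYP-D3(BJ)/def2-SVP to PBE0-D3(BJ)/def2-TZVP//B3LYP-D3(BJ)/def2-SVP, in electronic energy in the gas phase, raises the barrier, counted from the reactant at its lowest located minimum, by 2.7 kcal/mol.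

The medium is the final thing to vary. For the polar solvent, going from the gas phase to the SMD (solvation model based on density) continuum model of acetonitrile at B3LYP-D3(BJ)/def2-SVP, in electronic energy, moves the barrier, counted from the reactant at its lowest located minimum, by 0.8 kcal/mol, which counts as about the same, and going from the gas phase to a conductor-like polarizable continuum model of acetonitrile at B3LYP-D3(BJ)/def2-SVP, in electronic energy, moves the barrier, counted from the reactant at its lowest located minimum, by 1.0 kcal/mol, which counts as about the same. For the other solvent, going from the gas phase to the SMD (solvation model based on density) continuum model of toluene at B3LYP-D3(BJ)/def2-SVP, in electronic energy, moves the barrier, counted from the reactant at its lowest located minimum, by 0.4 kcal/mol, which counts as about the same, and going from the gas phase to a conductor-like polarizable continuum model of toluene at B3LYP-D3(BJ)/def2-SVP, in electronic energy, moves the barrier, counted from the reactant at its lowest located minimum, by 0.5 kcal/mol, which counts as about the same.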